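`CS[C:2](=[S:5])[O:1][c:9]1ccc(-c2ccc(Br)cc2)cc1`

Take the drawing first. C2 carries three things: a methylthio group, O1 and S5. S5 is bound to C2 alone, by a double bond, and has no other partner in the reactant. The sulfur of the methylthio group is a different atom from S5 and carries no label. O1 links C2 to C9, and C9 is a carbon of a benzene ring; the position across that ring from C9 holds a second benzene ring, with a bromine across from its own link.

What has to be known next? Which atoms change partners. The reaction as drawn names them: `CS[C:2](=[S:5])[O:1][c:9]1ccc(-c2ccc(Br)cc2)cc1>>CS[C:2]([S:5][c:9]1ccc(-c2ccc(Br)cc2)cc1)=[O:1]`

The step drawn here, read from left to right, is a 1,3 shift of an aryl group from oxygen to sulfur in O-aryl thiono compounds.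

Read bond by bond, C9-S5 forms and C9-O1 breaks. O1-C2 rises to a double bond and C2-S5 drops to a single bond. The methylthio group and both rings stay as drawn.

Structures name the bonds, but they give no height, and a sceptic now asks what the word barrier refers to. One saddle point lies between these two structures: how many numbers can be quoted for it? Does its height stay put when the method changes, or when the surroundings change?

Any height needs its terms stated. The level is ωB97M-V/def2-TZVP//B3LYP-D3(BJ)/def2-SVP in the gas phase, the energies are given in electronic energy and a barrier is counted from the reactant at its lowest located minimum, unless something else is named. For the step out of the reactant, the calculation finds a 41.6 kcal/mol barrier in electronic energy above the reactant at its lowest located minimum at ωB97M-V/def2-TZVP//B3LYP-D3(BJ)/def2-SVP in the gas phase.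

That is one number. Does it depend on the method applied to the same structures? On the geometries optimised at B3LYP-D3(BJ)/def2-SVP, the saddle point's and those of the minima on both sides, the barrier in electronic energy above the reactant at its lowest located minimum in the gas phase comes to 40.1 kcal/mol at B3LYP-D3(BJ)/def2-SVP, 44.0 kcal/mol at M06-2X/def2-TZVP, 42.2 kcal/mol at ωB97X-D/def2-TZVP and 41.6 kcal/mol at ωB97M-V/def2-TZVP.

How far do two of these stand from the method that built the geometries? Set against B3LYP-D3(BJ)/def2-SVP, M06-2X/def2-TZVP//B3LYP-D3(BJ)/def2-SVP raises the barrier, counted from the reactant at its lowest located minimum, by 3.9 kcal/mol; both barriers are in electronic energy in the gas phase. Next, set against B3LYP-D3(BJ)/def2-SVP, ωB97X-D/def2-TZVP//B3LYP-D3(BJ)/def2-SVP raises the barrier, counted from the reactant at its lowest located minimum, by 2.1 kcal/mol; both barriers are in electronic energy in the gas phase.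

The surroundings are still untested. What does a continuum around the molecule do to the number? The barrier, counted from the reactant at its lowest located minimum, rises by 1.1 kcal/mol on the way from the gas phase into the SMD (solvation model based on density) continuum model of acetonitrile, at B3LYP-D3(BJ)/def2-SVP, in electronic energy.

A second solvent enters through two models, and each needs its own look. The barrier, counted from the reactant at its lowest located minimum, moves by 0.5 kcal/mol on the way from the gas phase into a conductor-like polarizable continuum model of toluene, at B3LYP-D3(BJ)/def2-SVP, in electronic energy: the two values count as about the same. The barrier, counted from the reactant at its lowest located minimum, moves by 0.5 kcal/mol on the way from the gas phase into the SMD (solvation model based on density) continuum model of toluene, at B3LYP-D3(BJ)/def2-SVP, in electronic energy: the two values count as about the same.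

One question remains: where does the step lead, with O1 doubly bound to C2 and C9 on S5?

The step shows a reaction energy that comes to -13.5 kcal/mol in electronic energy between the minima at the two ends of the path at B3LYP-D3(BJ)/def2-SVP in the gas phase.

The path ends with a reaction energy that comes to -14.8 kcal/mol in electronic energy between the minima at the two ends of the path at ωB97M-V/def2-TZVP//B3LYP-D3(BJ)/def2-SVP in the gas phase.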